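`C[C:6]#[N+:7][C-:3](c1ccco1)[CH:8]=[C:2](C)[CH3:5]>>C/[CH:6]=[N:7]/[C:3](c1ccco1)=[CH:8]\[C:2](C)=[CH2:5]`

`C[C:6]#[N+:7][C-:3](c1ccncc1)[CH:8]=[C:2](C)[CH3:5]>>C/[CH:6]=[N:7]/[C:3](c1ccncc1)=[CH:8]\[C:2](C)=[CH2:5]`

The two reactions shown share their class: either one, taken from left to right as drawn, is a [1,6] shift of hydrogen from a methyl group, cis to the dipole on the far carbon of the vinyl group, to the nitrile carbon of a C-vinyl nitrile ylide, giving a 2-azatriene.

Same in the 2-furyl member and the 4-pyridyl member: the reacting frame, with its atoms labelled alike. Left-hand side of each: a nitrile ylide, with a formal plus on N7, a formal minus on C3, and a triple bond from C6 to N7. C3 is joined to C8, which is double-bonded to C2. C2 carries two methyl groups, and C5 is the carbon of the one holding H5. Right-hand side of each: an open chain with no formal charges. New on the right: H5-C6 forms. Gone from the left: H5-C5 breaks, and C5 ends up as a methylene end. C5-C2 rises to a double bond, C8-C3 rises to a double bond, and C2-C8 drops to a single bond. The triple bond at nitrogen is drawn as a double bond on the right. The one changed group: 2-furyl is a five-membered ring with one oxygen, bound through the carbon next to that oxygen; 4-pyridyl is a six-membered ring with one nitrogen, bound through the carbon opposite that nitrogen. On each side it sits on C3 itself, an end of C8-C3. C3 is two bonds from C6, through N7, and three from C5, through C8 and C2.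

Right-hand side less left-hand side, taken between the reactant and the product, each at its lowest located minimum: that is either member's reaction energy; only the medium changes; the reaction energies stay electronic and at B3LYP-D3(BJ)/def2-SVP; two reaction energies within 1.0 kcal/mol of each other are too close to call; otherwise the more negative one is named as the lower; the four numbers rest on the structures optimised in the gas phase.

The 2-furyl member has a reaction energy of -20.5 kcal/mol in the gas phase, the 4-pyridyl member one of -17.8 kcal/mol: the 2-furyl member is lower in reaction energy by 2.7 kcal/mol.

In a conductor-like polarizable continuum model of acetonitrile the reaction energy of the 2-furyl member is -20.8 kcal/mol and that of the 4-pyridyl member -17.3 kcal/mol: the 2-furyl member is lower in reaction energy by 3.5 kcal/mol.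

Run the 4-pyridyl member's reaction forwards and the 2-furyl member's backwards, on paper: the energy of that exchange is the 4-pyridyl member's reaction energy less the 2-furyl member's.

The 2-furyl member's reaction energy shifts by -0.3 kcal/mol between the gas phase and the conductor-like model of acetonitrile; the 4-pyridyl member's shifts by +0.5 kcal/mol; the difference reads +2.7 kcal/mol in the gas phase and +3.5 kcal/mol in the conductor-like model of acetonitrile and so changes by 0.8 kcal/mol.

For 123 counted pairs from 113 reactions of the class, the median shift of a reaction energy is 0.3 kcal/mol in size, the median change of a difference 0.3 kcal/mol; eight in ten differences change by 0.7 kcal/mol or less; ranking is possible in the gas phase for 88 pairs: in the conductor-like model of acetonitrile the ranking comes out the same in 78, opposite in none, too close to call in 10; this pair was itself counted for the class.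

For one more pair from the class, take the difference as it stands in the gas phase and use that value in the conductor-like model of acetonitrile: eight pairs out of ten stay within 0.7 kcal/mol; the ranking is kept in 78 of 88 ranked pairs; in this class one reaction energy alone shifts no more than a difference changes: 0.3 kcal/mol against 0.3 kcal/mol in the median; the 0.7 kcal/mol reflects how the differences scatter, not how accurate the continuum model is.

Carried over unchanged, this pair's difference would be off by 0.8 kcal/mol, outside the 0.7 kcal/mol allowed; in the gas phase as in the conductor-like model of acetonitrile, the lower reaction energy belongs to the 2-furyl member.

How often such an estimate holds was counted on some computed cases of the class; for further cases it may hold less often.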